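The groups at the reacting atoms can be read off the reaction as drawn, `C[N:6]=[C:7]=NCc1ccccc1.C[C:2](=[O:3])[OH:1]>>C[NH:6]/[C:7](=N/Cc1ccccc1)[O:3][C:2](C)=[O:1]`. On the left, N6 bears a methyl group and is joined by a double bond to C7. C7 is the central carbon of a nitrogen-carbon-nitrogen chain with two double bonds, and it bears no hydrogen and no carbon group. The second nitrogen of that chain has no label and bears a benzyl group, a methylene joined to a phenyl ring. The two ends of the chain thus differ: methyl on N6, benzyl on the unlabelled nitrogen. The partner is acetic acid. Its carbon C2 bears a methyl group, a double bond to O3 and a single bond to O1, and O1 bears the hydrogen H1. Neither molecule carries a formal charge.

The step drawn here, read from left to right, is an addition of a carboxylic acid to a carbodiimide over a ring of six, giving the O-acylisourea.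

Two bonds form and one breaks. The O1-H1 bond breaks and N6-H1 forms, which moves the hydrogen from the oxygen of the acid to the methyl-bearing nitrogen. C7-O3 forms, which joins the central carbon of the carbodiimide to the oxygen drawn as the carbonyl oxygen of the acid. In the drawn product, N6-C7 has dropped to a single bond, O3-C2 has dropped to a single bond and C2-O1 has risen to a double bond. The two oxygens of the acid have therefore exchanged roles: O3 now bridges C2 and C7, and O1 is the carbonyl oxygen of the acetyl group. C7 in the product bears three heteroatoms: N6, which now carries methyl and hydrogen; O3, which carries the acetyl group; and the benzyl-bearing nitrogen, to which it keeps a double bond. The methyl group on C2, the methyl group on N6 and the benzyl group pass through the step unchanged as drawn. The two reactants join into one product, and no atom is lost.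

A bond's progress is the share made of its change in Wiberg bond order from end to end of the path; the energies, electronic, in the gas phase, at B3LYP-D3(BJ)/def2-SVP, count from the complex of the two partners. The barrier comes to 15.6 kcal/mol, the reaction energy to -6.8 kcal/mol. The saddle point has N6-H1 at 1.14 Å (bond order 0.58), C7-O3 at 2.10 Å (bond order 0.23) and O1-H1 at 1.38 Å (bond order 0.29). The 47 steps of its class, computed alike, have a median of 48% for how far the three forming and breaking bonds have come at the saddle point, and eight of ten lie between 43% and 51%; here it is 49% on the mean: this step lies inside that span. Cut in two at their median reaction energy, -5.9 kcal/mol, these steps part so: the more downhill half has its saddle points at a median of 47%, the other half at 50%: in this class the bonds have come less far at the saddle points of the more downhill steps; this step is of the more downhill half. From class to class: of the 167 classes computed alike, the third whose median reaction energies are the most downhill (-107.9 kcal/mol to -35.0 kcal/mol) has its classes' saddle points at a median of 26%, the middle third 39%, the third at the uphill end (-7.8 kcal/mol to +38.4 kcal/mol) 51%; this step's class, at -5.9 kcal/mol, is of the last third; for related steps textbooks know this direction, the more downhill the earlier the saddle point, as the Hammond postulate. On a next step of this step's class allow for 5 points to either side of the class's median: eight of ten or more of its steps lie within that; less far the more downhill that next step is.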